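`N#Cc1cccc([C:9]2=[C:1](C(F)(F)F)[C@H:6]3CC[C@@H:5]2[C:8]3=[O:2])c1`

The bonds to watch are C6-C8 and C5-C8, in this reaction: `N#Cc1cccc([C:9]2=[C:1](C(F)(F)F)[C@H:6]3CC[C@@H:5]2[C:8]3=[O:2])c1>>N#Cc1cccc([C:9]2=[CH:5]CC[CH:6]=[C:1]2C(F)(F)F)c1.[C-:8]#[O+:2]`. As drawn, from left to right, this step is a cheletropic loss of carbon monoxide from a cyclic ketone to a diene. On the left stands one molecule, a bicyclic ketone. Its carbocycle has six ring atoms, and a single carbonyl carbon bridges two of those atoms, which closes two five-membered rings as well. That bridging carbon is C8, and its carbonyl oxygen is O2. C5 and C6 are the bridgehead carbons: each carries one hydrogen, and each is a drawn stereocentre. The ring double bond of the ketone lies between C1 and C9. C1 carries the trifluoromethyl group. C9 carries a benzene ring with a cyano group meta to the point of attachment.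

On the right stand two molecules. One is a six-membered carbocycle with two conjugated double bonds. The other is carbon monoxide, made of C8 and O2 alone and drawn with a triple bond, a formal minus charge on C8 and a formal plus charge on O2.

C6-C8 and C5-C8 are gone on the product side. No pair of atoms that is unbonded in the ketone is bonded in the products. In the same step, C6-C1 rises to a double bond, C9-C5 rises to a double bond, and C1-C9 drops to a single bond. The diene runs C5, C9, C1, C6, with C5 and C6 as its two ends, and neither of these is a stereocentre on the product side. Throughout this class one molecule becomes two; the geometries, the harmonic frequencies and the energies all come from one level, B3LYP-D3(BJ)/def2-SVP in the gas phase; a reaction energy here is the product side's energy less the reactant side's, taken between the separate, relaxed molecules of the two sides. This step's reaction energy is 11.9 kcal/mol in electronic energy and 7.8 kcal/mol with zero-point energy: a correction of -4.1 kcal/mol. Zero-point energy is what vibrations hold even at absolute zero; where one molecule splits, some of its vibrations turn into translation and rotation of the two parts, which takes from the product side's zero-point energy. Whatever the class, over 8,144 computed steps in which one molecule becomes two, the largest with 24 non-hydrogen atoms, the median of the corrections is -3.8 kcal/mol and four in five fall between -5.0 kcal/mol and -2.4 kcal/mol; a step of an unknown class can go by this: take 3.8 kcal/mol off its electronic reaction energy, give or take 1.4 kcal/mol. Within the class, over 454 counted steps, the correction has its median at -4.1 kcal/mol; -4.3 kcal/mol to -3.8 kcal/mol holds four of five; the step told here stands inside that range. To estimate the reaction energy with zero-point energy of a further step of this class, take 4.1 kcal/mol off its electronic reaction energy and allow 0.3 kcal/mol, that range's farthest reach from its median; such a margin covers the correction alone and says nothing of how accurate either reaction energy is. This step by the coarser rule: 8.1 kcal/mol, against 7.8 kcal/mol from the calculation, a gap of 0.3 kcal/mol, inside that rule's margin of 1.4 kcal/mol. The class's rule on this step: 11.9 kcal/mol less 4.1 kcal/mol gives 7.8 kcal/mol, which is the computed value to the tenth; of the two the class's rule lands nearer.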